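`C/[N+:6]([O-:1])=[CH:4]/c1ccccc1F.FC(F)(F)[C:9]#[C:5]C(F)(F)F`

C4 bears a hydrogen and an ortho-fluorophenyl ring and is double-bonded to N6, which carries a methyl group, a positive formal charge and O1, the oxygen with the negative formal charge. C5 and C9 are the ends of a triple bond, and each bears a trifluoromethyl group. The reaction as drawn is `C/[N+:6]([O-:1])=[CH:4]/c1ccccc1F.FC(F)(F)[C:9]#[C:5]C(F)(F)F>>C[N:6]1[O:1][C:5](C(F)(F)F)=[C:9](C(F)(F)F)[C@@H:4]1c1ccccc1F`. The step drawn here, read from left to right, is a 1,3-dipolar cycloaddition of a nitrone to an alkyne. C4-C9 and O1-C5 are the two new bonds. C4-N6 drops to a single bond, and the triple bond C9-C5 becomes a double bond. The product holds a ring of five atoms: O1, N6, C4, C9 and C5.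

How high is the climb to that ring? The forecaster reasoned that the two trifluoromethyl groups would lower the alkyne pi orbitals and make it a good partner for the nitrone. That pairing should ease the barrier. The triple bond should still have to distort more than an alkene double bond. The ortho-fluorophenyl group on C4 should raise the barrier a bit. For the overall energy, the forecaster argued that a weak pi bond of the alkyne and the pi bond of the nitrone would give way to two sigma bonds, and it expected a strongly downhill step.

What follows is electronic energy at ωB97M-V/def2-TZVP on geometries from B3LYP-D3(BJ)/def2-SVP in the gas phase, with each barrier counted from the separated molecules, wherever nothing else is named. The saddle point of this step has a barrier of 3.7 kcal/mol in electronic energy above the separated molecules at ωB97M-V/def2-TZVP//B3LYP-D3(BJ)/def2-SVP in the gas phase. The blind forecast of 15.0 kcal/mol for the barrier in electronic energy above the separated molecules at ωB97M-V/def2-TZVP//B3LYP-D3(BJ)/def2-SVP in the gas phase proved 11.3 kcal/mol too high.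

Counting zero-point energy yields a barrier of 4.3 kcal/mol in electronic energy with zero-point energy above the separated molecules at ωB97M-V/def2-TZVP//B3LYP-D3(BJ)/def2-SVP in the gas phase. The enthalpy of activation is the heat content of the saddle point minus that of the separated molecules. Enthalpy gives a barrier of 4.1 kcal/mol in enthalpy above the separated molecules at ωB97M-V/def2-TZVP//B3LYP-D3(BJ)/def2-SVP in the gas phase. Free energy comes next, with a barrier of 17.6 kcal/mol in free energy (harmonic, 1 atm) above the separated molecules at ωB97M-V/def2-TZVP//B3LYP-D3(BJ)/def2-SVP in the gas phase. At B3LYP-D3(BJ)/def2-SVP in the gas phase, free energy (harmonic, 1 atm) in place of electronic energy raises the barrier, counted from the separated molecules, by 13.9 kcal/mol. Treating the low modes after Grimme yields a barrier of 18.6 kcal/mol in free energy (low modes after Grimme, 1 atm) above the separated molecules at ωB97M-V/def2-TZVP//B3LYP-D3(BJ)/def2-SVP in the gas phase. The change of standard state appears as a barrier of 15.7 kcal/mol in free energy (harmonic, 1 M) above the separated molecules at ωB97M-V/def2-TZVP//B3LYP-D3(BJ)/def2-SVP in the gas phase for the harmonic treatment and as a barrier of 16.7 kcal/mol in free energy (low modes after Grimme, 1 M) above the separated molecules at ωB97M-V/def2-TZVP//B3LYP-D3(BJ)/def2-SVP in the gas phase for the treatment after Grimme.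

The path ends in a reaction energy that comes to -46.6 kcal/mol in electronic energy between the minima at the two ends of the path at ωB97M-V/def2-TZVP//B3LYP-D3(BJ)/def2-SVP in the gas phase. The same path has a reaction energy that comes to -40.3 kcal/mol in electronic energy between the minima at the two ends of the path at B3LYP-D3(BJ)/def2-SVP in the gas phase. The separate molecules have a reaction energy that comes to -54.9 kcal/mol in electronic energy between the separate, relaxed molecules of the two sides at ωB97M-V/def2-TZVP//B3LYP-D3(BJ)/def2-SVP in the gas phase. The blind forecast of -40.0 kcal/mol for the reaction energy in electronic energy between the separate, relaxed molecules of the two sides at ωB97M-V/def2-TZVP//B3LYP-D3(BJ)/def2-SVP in the gas phase proved 14.9 kcal/mol too high.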